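`C[C:3]1=[N:4][C:7](=O)[CH:2]=[N:5]1`

Let us start from what is drawn. Here is our ring, `C[C:3]1=[N:4][C:7](=O)[CH:2]=N1`. It has five members: C3 carries the methyl group and sits between two nitrogens, N4 on one side and N5 on the other. N4 is joined to the carbonyl carbon C7, and C7 is joined to the methine carbon C2, which closes the ring back to N5. The oxygen on C7 stands outside the ring.

Now the fork. On both paths C7-C2 breaks, and C7 leaves with N4 and its oxygen as an isocyanate group that stays attached at C3. On path 1, written out as `C[C:3]1=[N:4][C:7](=O)[CH:2]=N1>>C[C:3]1([N:4]=[C:7]=O)N=[CH:2]1`, C3-C2 forms as well, and we end with a three-membered ring of C3, C2 and the remaining nitrogen, `C[C:3]1([N:4]=[C:7]=O)[CH:2]=N1`. The reacting atoms C3, N4, C7 and C2 form a ring of four atoms at the transition state there. On path 2, `C[C:3]1=[N:4][C:7](=O)[CH:2]=[N:5]1>>C[C:3](=[N+:5]=[CH-:2])[N:4]=[C:7]=O`, nothing new is joined. The chain simply opens to `[CH-:2]=[N+:5]=[C:3](C)[N:4]=[C:7]=O`, drawn with a positive formal charge on N5 and a negative one on C2.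

What would one say from the structures alone? The forecaster reasoned that the isocyanate group would drive both paths alike. It reasoned that path 1 would get a new sigma bond in return for the one given up, and that the shift of the methine carbon could go with little charge buildup. The forecaster thought that path 2 would arrive at an isolated dipole with nothing formed in exchange, and that the methyl group should help that dipole too little where no solvent supports the separated charges. The forecaster pictured the transition state of path 2 as lying about at the energy of the open dipole. The forecaster expected that path 1 would have the lower barrier, by a clear margin.

Before any energy goes on the board, our convention: energies are given in electronic energy at ωB97M-V/def2-TZVP//B3LYP-D3(BJ)/def2-SVP in the gas phase, unless something else is named, and a barrier is counted from the minimum at the reactant end of the path. On which barrier lies below the other, the blind forecast that path 1 would have the lower barrier does not hold: the barrier in electronic energy above the minimum at the reactant end of the path at ωB97M-V/def2-TZVP//B3LYP-D3(BJ)/def2-SVP in the gas phase on path 1, 69.8 kcal/mol, is higher than that on path 2, 51.5 kcal/mol. As for the size of the gap, the blind forecast of 8.0 kcal/mol for the gap by which path 1 would lie below the other, both barriers taken in electronic energy above the minimum at the reactant end of the path at ωB97M-V/def2-TZVP//B3LYP-D3(BJ)/def2-SVP in the gas phase, came out 26.3 kcal/mol too large.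

Let us put the difference down on its own line: the barrier in electronic energy above the minimum at the reactant end of the path at ωB97M-V/def2-TZVP//B3LYP-D3(BJ)/def2-SVP in the gas phase of path 2 lies 18.3 kcal/mol below that of path 1. With the geometry's own functional, path 1 has a 68.6 kcal/mol barrier in electronic energy above the minimum at the reactant end of the path at B3LYP-D3(BJ)/def2-SVP in the gas phase on path 1. Path 2 comes to a 43.9 kcal/mol barrier in electronic energy above the minimum at the reactant end of the path at B3LYP-D3(BJ)/def2-SVP in the gas phase on path 2.

Now the product ends of the two paths. In the calculation, the reaction energy in electronic energy between the minima at the two ends of the path at ωB97M-V/def2-TZVP//B3LYP-D3(BJ)/def2-SVP in the gas phase on path 2, 37.8 kcal/mol, is higher than that on path 1, 24.2 kcal/mol. At this level, the transition state of path 2 lies further above the open dipole than the forecaster pictured.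

What do the two saddle points look like? One note on the yardstick: the bond orders are of Wiberg's kind, in the IAO basis, at B3LYP-D3(BJ)/def2-SVP. For where they sit along the way, the transition state is late in both paths. On path 1 we have two bonds to follow: C7-C2 has made 84% of its change in bond order at the transition state of path 1, while C3-C2 has made 46% of its change in bond order. At the transition state of path 1, C3-C2 is less advanced than C7-C2. Averaged, the two forming and breaking bonds have made 65% of their change in bond order on average at the transition state of path 1, and the optimised structure shows a synchronicity of 0.71 at the transition state of path 1. On path 2 there is one such bond to follow, and C7-C2 has made 77% of its change in bond order at the transition state of path 2.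

That leaves the line under the two barriers: path 2 is favoured over path 1, of the paths computed.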